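The bonds to be made and broken carry their atom labels in the reaction as drawn: `C[N:4]=[C:2]=Nc1cccc(C(F)(F)F)c1.C[C:3](=[O:1])[OH:6]>>C[NH:4]/[C:2](=N/c1cccc(C(F)(F)F)c1)[O:1][C:3](C)=[O:6]`. As drawn, from left to right, this step is an addition of a carboxylic acid to a carbodiimide over a ring of six, giving the O-acylisourea. Two bonds form, N4-H6 and C2-O1, and one breaks, O6-H6. On the left-hand side stands the carbodiimide, whose central carbon C2 is double-bonded to two nitrogens; C2 bears no hydrogen, and its only neighbours are these nitrogens. One of them, N4, carries a methyl group and no hydrogen. The other carries a phenyl ring, and a trifluoromethyl group stands meta to that nitrogen on the ring, with one ring carbon between the two substituted ring carbons. Beside the carbodiimide stands acetic acid, in which C3 bears a methyl group, the carbonyl oxygen O1 and the hydroxyl oxygen O6, and O6 bears H6. On the right-hand side there is a single molecule. H6 passes from O6 to N4, which then bears the methyl group, the former H6 and C2. The oxygen O1 links C2 to C3, and C2 has three neighbours: N4, O1 and the nitrogen with the phenyl ring. N4-C2 drops to a single bond. O1-C3 drops to a single bond. C3-O6 rises to a double bond, which makes O6 the carbonyl oxygen of an acetyl group on O1. Electronic energies in the gas phase are used throughout; one set of geometries, optimised at B3LYP-D3(BJ)/def2-SVP, serves both levels; reaction energies are differences between the separate, relaxed molecules of the two sides. The reaction energy of this step is -16.7 kcal/mol at B3LYP/def2-SVP, -22.8 kcal/mol at B3LYP-D3(BJ)/def2-SVP: a shift of -6.1 kcal/mol. In this class, with 71 steps counted, the same change of level shifts the reaction energy by -5.4 kcal/mol in the median, by -6.2 kcal/mol to -4.8 kcal/mol in eight of ten; among those counted, this step lies inside that span. As to a further step of the class, its reaction energy at B3LYP/def2-SVP less 5.4 kcal/mol stands for the one at B3LYP-D3(BJ)/def2-SVP; 0.8 kcal/mol is the margin, that span's farthest reach from its median; that margin is on the change of level alone. Worked on this step, -16.7 kcal/mol less 5.4 kcal/mol makes -22.1 kcal/mol, where B3LYP-D3(BJ)/def2-SVP gives -22.8 kcal/mol, a gap of 0.7 kcal/mol, inside the margin; without the median shift the two values lie 6.1 kcal/mol apart.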